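`Clc1cccc([C:2]#[N+:6][O-:1])c1.[CH:5]#[CH:9]`

Two bonds have to be made in this reaction, C2-C5 and O1-C9: `Clc1cccc([C:2]#[N+:6][O-:1])c1.[CH:5]#[CH:9]>>Clc1cccc(-[c:2]2[n:6][o:1][cH:9][cH:5]2)c1`. In the reactant on the left, C2 is joined to N6 by a triple bond and N6 is joined to O1 by a single bond, with a formal positive charge on N6 and a formal negative charge on O1. C2 also carries the benzene ring, and on that ring a chlorine stands meta to C2. The other reactant has just two carbons, C5 and C9, joined by a triple bond, and each of them holds one hydrogen. C2 and O1 are the two ends of the chain C2, N6, O1, while C5 and C9 are the two ends of the triple bond of the other reactant. C2-C5 and O1-C9 close a ring. The product as drawn holds a five-membered ring of C2, N6, O1, C9 and C5, with the formal charges gone and the chlorinated benzene ring still on C2. C2-N6, C5-C9 and N6-O1 stand in that ring as well.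

As drawn, from left to right, this step is a 1,3-dipolar cycloaddition of a nitrile oxide to an alkyne.

Two conventions come in here. Unless something else is named, an energy here is an electronic energy at B3LYP-D3(BJ)/def2-SVP in the gas phase and a barrier is counted from the complex of the two partners. The charges are IAO charges and the bond orders are of Wiberg's kind, in the IAO basis.

The pairs of atoms to read along the path are C2 with C5 and O1 with C9. At 2% of the stretch of the path in which the bonds change, the electronic energy at B3LYP-D3(BJ)/def2-SVP in the gas phase is 11.7 kcal/mol above the complex of the two partners, with C2-C5 at 2.50 Å (bond order 0.08), O1-C9 at 2.54 Å (0.07).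

Where does the transition state lie? The transition state comes at 24% of the stretch of the path in which the bonds change. How far have the two forming bonds come by that point? The two forming bonds have made 19% of their change in bond order at the transition state, on average: by that measure (under 40% early, over 60% late) it is early; where it lies on the way, in per cent of the stretch, is another measure. How high does the energy stand there? The calculation finds a barrier of 16.0 kcal/mol at B3LYP-D3(BJ)/def2-SVP in the gas phase, in electronic energy, above the complex of the two partners. Beside it stands a barrier of 18.5 kcal/mol at ωB97M-V/def2-TZVP//B3LYP-D3(BJ)/def2-SVP in the gas phase, in electronic energy, above the complex of the two partners. The path runs in one stage.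

The path goes on beyond the saddle point. Again the pairs to read are C2 with C5 and O1 with C9. At 74% of the stretch of the path in which the bonds change, the electronic energy at B3LYP-D3(BJ)/def2-SVP in the gas phase is 31.7 kcal/mol below the complex of the two partners, with C2-C5 at 1.60 Å (bond order 1.02), O1-C9 at 1.82 Å (0.80). The point at 74% of that stretch is not the path's end: its energy stands 45.5 kcal/mol above the minimum at the product end of the path. The calculation assigns the step a -77.2 kcal/mol reaction energy at B3LYP-D3(BJ)/def2-SVP in the gas phase, in electronic energy, between the minima at the two ends of the path.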